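`CC(=O)[C:8]#[N+:2][O-:1].CCC[C:4]#[C:7]C`

The ring of atoms in which the bonds change has five members, O1, N2, C8, C4 and C7, and the reaction as drawn is `CC(=O)[C:8]#[N+:2][O-:1].CCC[C:4]#[C:7]C>>CCC[c:4]1[c:8](C(C)=O)[n:2][o:1][c:7]1C`. The step drawn here, read from left to right, is a 1,3-dipolar cycloaddition of a nitrile oxide to an alkyne. One reactant is `CC(=O)[C:8]#[N+:2][O-:1]`, a nitrile oxide: O1 carries a formal negative charge, N2 carries a formal positive charge, and N2 is joined to C8 by a triple bond. C8 carries an acetyl group. The other reactant is `C[C:7]#[C:4]CCC`, an alkyne whose triple bond joins C4 and C7. C4 carries a propyl group and C7 a methyl group. The product side has one molecule, `CCC[c:4]1[c:8](C(C)=O)[n:2][o:1][c:7]1C`, an isoxazole with three substituents on its ring and no formal charges. Two bonds are new on that side: C8-C4 forms, and O1-C7 forms. No link between two atoms is gone from the drawing. Written with single and double bonds, the ring has a double bond at C8-N2, where the nitrile oxide has a triple bond, and a double bond at C4-C7, where the alkyne has a triple bond. The new C8-C4 bond places the ring carbon with the acetyl group next to the ring carbon with the propyl group, and the new O1-C7 bond places the ring carbon with the methyl group next to the ring oxygen. The geometries, the harmonic frequencies and the energies all come from one level, B3LYP-D3(BJ)/def2-SVP in the gas phase; each reaction energy is the difference between the separate, relaxed molecules of the two sides: what the product side has, less what the reactant side has; in this class two molecules become one; free energies are for ideal gases at 298.15 K, each species at 1 atm. In electronic energy the reaction energy is -84.7 kcal/mol, in free energy -64.8 kcal/mol: this step's correction comes to +19.9 kcal/mol. Two molecules end as one, so free motion has turned into vibration: the entropy term alone comes to +16.8 kcal/mol; zero-point energy and thermal enthalpy make up the other +3.1 kcal/mol of the correction. Across all classes, over 22,021 computed steps in which two molecules become one (none larger than 28 non-hydrogen atoms), the middle one of the corrections is +18.1 kcal/mol; four in five stay between +16.1 kcal/mol and +19.7 kcal/mol; a step of an unknown class can go by this: add 18.1 kcal/mol to its electronic reaction energy, give or take 2.0 kcal/mol. The margin is too narrow for some kinds of joining, though, whose correction is only about 15 kcal/mol. Within the class, over 231 counted steps, the correction has its median at +18.6 kcal/mol; +17.1 kcal/mol to +20.4 kcal/mol holds four of five; the step told here stands inside that range. To estimate the reaction energy in free energy of a further step of this class, add 18.6 kcal/mol to its electronic reaction energy and allow 1.8 kcal/mol, as far as that range reaches from the median; what the margin covers is the correction's spread, not the error of a reaction energy. For this step the count of molecules alone leads to -66.6 kcal/mol, the calculation to -64.8 kcal/mol: a gap of 1.8 kcal/mol, inside the count's margin of 2.0 kcal/mol. The class's rule yields -84.7 kcal/mol plus 18.6 kcal/mol, that is -66.1 kcal/mol, and leaves 1.3 kcal/mol to the computed -64.8 kcal/mol: inside the class's margin of 1.8 kcal/mol; the nearer estimate is the class's.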